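What can be read off the drawn structures before any number is asked for? Both reactants, `C[C:2]1=[N:3][O:8][C:5](C)([C:1](N)=O)C1` and `C[C:1](=O)[C:5]1(C)C[C:2](C)=[N:3][O:8]1`, are five-membered rings. In each, C2 is double-bonded to N3, N3 is joined to O8, and O8 is joined to C5. C5 carries a methyl group and the carbonyl carbon C1, and C2 carries a methyl group of its own. In the step C1-C2 forms and C5-C1 breaks, and C1 crosses the ring from C5 to C2. The drawn products have a formal negative charge on C5 and a formal positive charge on O8. The one change sits on C1 itself, the atom that loses one bond and gains another: it bears an amino group in one member and a methyl group in the other.

What might that change do to the barrier? The forecaster reasoned that the carbonyl of the migrating group would have to accommodate electron density with C1 bridging C5 and C2. It argued that a ketone carbonyl should be a better acceptor than an amide carbonyl because the amino lone pair would already donate into the carbonyl. The forecaster concluded that the methyl member would have the lower barrier. It judged that the gap should stay within bounds since C1 and the ring framework were the same in both members.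

What follows is electronic energy at ωB97M-V/def2-TZVP on geometries from B3LYP-D3(BJ)/def2-SVP in the gas phase wherever nothing else is named, with each barrier counted from the minimum at the reactant end of the path. On the order of the two barriers, the blind forecast that the methyl member would have the lower barrier holds: the barrier in electronic energy above the minimum at the reactant end of the path at ωB97M-V/def2-TZVP//B3LYP-D3(BJ)/def2-SVP in the gas phase for the amino member, 68.0 kcal/mol, is higher than that for the methyl member, 64.2 kcal/mol. From one member to the other, the barrier in electronic energy above the minimum at the reactant end of the path at ωB97M-V/def2-TZVP//B3LYP-D3(BJ)/def2-SVP in the gas phase of the amino member lies 3.8 kcal/mol above that of the methyl member. Turning to the size of that gap, the blind forecast of 3.0 kcal/mol for the gap by which the methyl member would lie below the other, both barriers taken in electronic energy above the minimum at the reactant end of the path at ωB97M-V/def2-TZVP//B3LYP-D3(BJ)/def2-SVP in the gas phase, came out 0.8 kcal/mol too small, which counts as a hit.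

What do the two transition states look like at C1, the atom that carries the change? How long is the forming bond? C1-C2 at the transition state of the amino member, 2.03 Å, is longer than that bond at the transition state of the methyl member, 1.90 Å. And the breaking bond? C5-C1 at the transition state of the methyl member, 2.30 Å, is shorter than that bond at the transition state of the amino member, 2.34 Å. Within each member, how do the two distances stand against one another? C1-C2 at the transition state of the methyl member, 1.90 Å, is shorter than C5-C1, 2.30 Å. For the other member, C5-C1 at the transition state of the amino member, 2.34 Å, is longer than C1-C2, 2.03 Å.

Distances alone leave open what has happened to the bonds themselves. The bond orders are of Wiberg's kind, in the IAO basis, at B3LYP-D3(BJ)/def2-SVP. How far have the two bonds come? The mean share of their change in bond order that the two forming and breaking bonds have made at the transition state of the methyl member, 64%, and that at the transition state of the amino member, 60%, are about the same. How evenly do they change? The synchronicity at the transition state of the methyl member, 0.90, is larger than that at the transition state of the amino member, 0.81. Where does each saddle point stand on its path? The transition state of the methyl member is late, while the transition state of the amino member is central. And where does the step end? The reaction energy in electronic energy between the minima at the two ends of the path at ωB97M-V/def2-TZVP//B3LYP-D3(BJ)/def2-SVP in the gas phase for the methyl member, 48.0 kcal/mol, and that for the amino member, 47.3 kcal/mol, are about the same.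

Does the barrier go along with the C1-C2 distance at the transition state?

In this pair the lower barrier in electronic energy above the minimum at the reactant end of the path at ωB97M-V/def2-TZVP//B3LYP-D3(BJ)/def2-SVP in the gas phase goes with the shorter C1-C2 distance at the transition state.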